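The forecaster in this case was shown the structures, the bonds that change, the level of theory, the medium and the question asked, and it saw nothing of the calculation: no energy, no length, no bond order. The reaction before it was `CC(C)[N@H+:9](C)[BH3-:6].[CH2:2]=[O:5]>>CC(C)[N:9](C)[BH2:6].[CH3:2][OH:5]`. As drawn, from left to right, this step is a transfer of two hydrogens from an amine borane to a carbonyl group. Partner A is `[BH3-:6][N@@H+:9](C)C(C)C`, which bears B6, H9, H6 and N9, and partner B is `[CH2:2]=[O:5]`, which bears C2 and O5.

Reading the drawing comes first. In partner A, N9 bears H9, a methyl group and an isopropyl group, and it is bonded to B6, which carries H6 and two further hydrogens. Nitrogen has a formal positive charge in this drawing and boron a formal negative one. In partner B, C2 is doubly bonded to O5. On the product side, both formal charges are gone, the former H6 stands on C2 and the former H9 stands on O5. H9-O5 and H6-C2 form. H9-N9 and B6-H6 break, and C2-O5 drops to a single bond.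

From here the discussion can only report expectation. The forecaster reasoned that a charge-separated partner A would give way to two neutral closed-shell molecules and that the step would release a great deal of energy. It concluded that the transition state should come before the midpoint of the path, an early one. The forecaster argued that the isopropyl and methyl groups on nitrogen would push electron density toward boron and would make the hydride easier to donate. It thought that an unhindered carbonyl carbon should accept that hydride easily. The forecaster reasoned that these two features should keep the barrier down. It also reasoned that the same alkyl groups would make the proton on nitrogen less acidic, so that its transfer to oxygen should lag. The forecaster expected H9-N9 to be modestly stretched and H9-O5 to be still long at the transition state.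

Now to the calculation. Unless something else is named, barriers are counted from the separated molecules and given in electronic energy with zero-point energy, in the gas phase, at ωB97M-V/def2-TZVP//B3LYP-D3(BJ)/def2-SVP. For the step as a whole, the calculation gives a -23.3 kcal/mol reaction energy in electronic energy with zero-point energy between the separate, relaxed molecules of the two sides at ωB97M-V/def2-TZVP//B3LYP-D3(BJ)/def2-SVP in the gas phase. The path has a single stage, and its saddle point has a single imaginary frequency of 591i cm-1. The climb to that saddle point comes out as a 3.2 kcal/mol barrier in electronic energy with zero-point energy above the separated molecules at ωB97M-V/def2-TZVP//B3LYP-D3(BJ)/def2-SVP in the gas phase. The blind forecast of 16.0 kcal/mol for the barrier in electronic energy with zero-point energy above the separated molecules at ωB97M-V/def2-TZVP//B3LYP-D3(BJ)/def2-SVP in the gas phase was 12.8 kcal/mol too high.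

Reshaping the reactants is the next question, and the electronic distortion energy of partner A at B3LYP-D3(BJ)/def2-SVP in the gas phase, 18.2 kcal/mol, is larger than that of partner B, 12.7 kcal/mol. Set against those costs stands an electronic interaction energy of -34.7 kcal/mol between the two distorted partners at the transition state at B3LYP-D3(BJ)/def2-SVP in the gas phase.

The geometry comes next, beginning with the proton on nitrogen. The optimised structures have H9-N9 at 1.03 Å at the reactant end of the path and H9-N9 at 1.13 Å at the transition state. The forecast of 1.12 Å for H9-N9 was 0.01 Å too short, which counts as a hit. At the oxygen end of the same transfer, the path has H9-O5 at 0.97 Å at the product end of the path and H9-O5 at 1.39 Å at the transition state. The forecast of 1.50 Å for H9-O5 was 0.11 Å too long. The hydride has its own pair of bonds. At boron the computed path shows B6-H6 at 1.23 Å at the reactant end of the path and B6-H6 at 1.39 Å at the transition state, and at carbon it shows H6-C2 at 1.11 Å at the product end of the path and H6-C2 at 1.37 Å at the transition state.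

Lengths alone leave open how far each bond has come, and for that the discussion turns to electronic structure. By bond order is meant the Wiberg bond order in the IAO basis, by charge the IAO charge, at B3LYP-D3(BJ)/def2-SVP. On the two bonds being made, the bond order of H6-C2 at the transition state, 0.45, is larger than that of H9-O5, 0.27. On the two bonds being given up, the bond order of B6-H6 at the transition state, 0.50, is smaller than that of H9-N9, 0.61. The carbon-oxygen and boron-nitrogen bonds have a bond order of 1.39 for C2-O5 at the transition state and a bond order of 0.90 for B6-N9.

Progress along the path can be stated for each bond. H9-O5 stands at 27% of its change in bond order, and H9-N9 stands at 27% of its change in bond order. Along the path H9-O5 and H9-N9 change together. On the hydride side, B6-H6 stands at 49% of its change in bond order at the transition state, and H6-C2 stands at 47% of its change in bond order. The imaginary mode divides its motion as well: H6-C2 makes up 41% of the stretching of the four forming and breaking bonds in the imaginary mode, and H9-O5 makes up 26% of the stretching of the four forming and breaking bonds in the imaginary mode. Across the whole set, the four forming and breaking bonds have made 37% of their change in bond order on average at the transition state, with a synchronicity of 0.81 at the transition state. The blind forecast that the transition state would be early holds: this is an early transition state.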